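The bonds to be made and changed are named by the labels of `CC[CH:3]=[C:9]=O.CC(C)=[C:7]=[O:2]>>CC[C@H:3]1[C:9](=O)[O:2][C:7]1=C(C)C`. As drawn, from left to right, this step is a [2+2] cycloaddition of two ketenes to a 4-alkylidene beta-lactone (the diketene type).

C3-C7 and C9-O2 form, and C3-C9 and C7-O2 each drop to a single bond. One molecule, `CC[CH:3]=[C:9]=O`, is a ketene with a single substituent on its terminal carbon: C3 bears an ethyl group and a hydrogen, and it is doubly bonded to C9. C9 is the middle carbon of the cumulated unit, with a double bond to C3 on one side and a double bond to an unlabelled oxygen on the other. The partner, `CC(C)=[C:7]=[O:2]`, is also a ketene, with two methyl groups on its terminal carbon. That carbon carries no label and is doubly bonded to C7, and C7 is doubly bonded to O2.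

The new links join the molecules at two sites. C3, the substituted terminal carbon of the ethyl-bearing ketene, bonds to C7, the middle carbon of the dimethyl ketene. C9, the middle carbon of the ethyl-bearing ketene, bonds to O2, the oxygen of the dimethyl ketene. Two double bonds stand on both sides of the arrow as drawn: the one from C9 to its unlabelled oxygen, and the one from C7 to the carbon with the two methyl groups.

The product, `CC[C@H:3]1[C:9](=O)[O:2][C:7]1=C(C)C`, has a new four-membered ring of C3, C9, O2 and C7. C3 now bears the ethyl group and a hydrogen and is the one stereocentre drawn. C9 is a ring carbonyl carbon, O2 is the ring oxygen, and C7 bears the exocyclic double bond to the dimethyl-substituted carbon.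

In this class two molecules meet at the saddle point; level, geometries and harmonic frequencies: B3LYP-D3(BJ)/def2-SVP; ideal gases, 298.15 K, 1 atm each; barriers count from the separated molecules. Added here are the changes in zero-point energy and thermal enthalpy and the entropy term, which is minus the temperature times the change in entropy. A correction of +14.1 kcal/mol leads from 16.3 kcal/mol in electronic energy to 30.4 kcal/mol in free energy. Two molecules become one unit at the saddle point, so free motion turns into vibration: the entropy term alone comes to +13.7 kcal/mol. Four in five of 272 counted reactions of the class show a correction from +13.1 kcal/mol to +14.9 kcal/mol, median +14.0 kcal/mol; here it lies inside that range. Adding 14.0 kcal/mol to the electronic barrier of each of these reactions gave the one in free energy to within 0.9 kcal/mol in at least four cases in five: the margin to keep. For this reaction the sum is 30.3 kcal/mol, the computed barrier 30.4 kcal/mol: a gap of 0.1 kcal/mol, inside the margin.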